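The reactant `[H]/[N:7]=[C:6](/[CH:8]=[C:2](/C)[NH2:3])C(N)=O` carries a primary amide group on the imine carbon C6 and a methyl group on C2, the carbon that bears the amino nitrogen N3. Between C2 and C6 stands the single methine carbon C8. The imine nitrogen N7 has one hydrogen of its own, and N3 has two, one of which is H3. In the product `[H]/[N:3]=[C:2](C)/[CH:8]=[C:6](\[NH2:7])C(N)=O` the same five-atom chain is drawn with its roles exchanged. N3-H3 breaks and N7-H3 forms. C2-N3 rises to a double bond and C6-N7 drops to a single bond. C2-C8 drops to a single bond and C6-C8 rises to a double bond. With H3 counted in, the reacting atoms form a ring of six atoms at the transition state.

From the structures alone, the forecaster reasoned that the drawn geometry puts N3-H3 and N7 on the same side of the chain. It reasoned that the transfer would therefore need only a short movement of H3 and hardly any movement of the heavy atoms, so the barrier should be low. The forecaster argued that the amide group on C6 would gain from an amino nitrogen next to it, so the step should run towards the more stable side. The forecaster concluded that the transition state would therefore be early, with H3 expected to stay closer to N3. It thought that N3-H3 would change before N7-H3. With a single hydrogen moving over a short distance, one smooth stage was expected.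

Two conventions are needed to follow the path. On energies: unless something else is named, an energy here is an electronic energy at B3LYP-D3(BJ)/def2-SVP in the gas phase, and a barrier is counted from the minimum at the reactant end of the path. On bonding: the bond orders are of Wiberg's kind, in the IAO basis.

The place to begin is the reactant end, where the question is how H3 stands between its two nitrogen atoms. The calculation gives the answer that at 3% of the stretch of the path in which the bonds change the electronic energy at B3LYP-D3(BJ)/def2-SVP in the gas phase is 0.7 kcal/mol above the minimum at the reactant end of the path, with N7-H3 at 1.68 Å (bond order 0.15), N3-H3 at 1.05 Å (0.75). What to look at next is the same pair of distances on the product side of the summit, where at 73% of that stretch the energy is 1.9 kcal/mol, with N7-H3 at 1.04 Å (bond order 0.71), N3-H3 at 1.58 Å (0.18).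

Where between these two points does the summit lie? The calculation shows that the transition state comes at 48% of the stretch of the path in which the bonds change. On the position of the saddle point: the blind forecast that the transition state would be early does not hold: judged by how far the bond changes have come, the transition state is central. On the sequence of the two bonds to H3: the forecast that N3-H3 would change before N7-H3 along the path stays open: the calculation does not settle it. On the shape of the path: the forecast that the path would run in one stage holds: the path runs in one stage.

How high is the summit? For the path itself the calculation gives a barrier of 5.7 kcal/mol in electronic energy above the minimum at the reactant end of the path at B3LYP-D3(BJ)/def2-SVP in the gas phase. A single-point treatment on the same geometries gives a barrier of 7.8 kcal/mol in electronic energy above the minimum at the reactant end of the path at ωB97M-V/def2-TZVP//B3LYP-D3(BJ)/def2-SVP in the gas phase. On the height: the blind forecast of 6.0 kcal/mol for the barrier in electronic energy above the minimum at the reactant end of the path at B3LYP-D3(BJ)/def2-SVP in the gas phase came out 0.3 kcal/mol too high, which counts as a hit.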